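In the drawn reaction `C[C:3](=[CH2:6])[CH-:4][N+:7]#[C:5]C1CCCC1>>C[C:3]1=[CH:4][N:7]=[C:5](C2CCCC2)[CH2:6]1`, a cyclopentyl ring sits on C5, a methyl group sits on C3, and C6 is the methylene end of the carbon-carbon double bond. C4 carries one hydrogen and a formal negative charge. Its neighbour N7 carries a formal positive charge and is triply bonded to C5. As drawn, from left to right, this step is a 1,5-electrocyclisation of a C-vinyl nitrile ylide. C5 and C6 have no bond on the left, and on the right C5-C6 forms and closes a five-membered ring of C3, C4, N7, C5 and C6. In the same step C3-C6 drops to a single bond and C4-C3 rises to a double bond. C5-N7 is drawn triple on the left and double on the right.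

The saddle point and the minima on both sides were optimised at B3LYP-D3(BJ)/def2-SVP, and every other level named below is a single point on those structures. How high is the barrier to closing C5-C6, and how far does the number differ from one level to another? For the energies, the level is B3LYP-D3(BJ)/def2-SVP in the gas phase and the energies are given in electronic energy, unless something else is named; a barrier is counted from the reactant at its lowest located minimum.

On the optimised structures, the calculation arrives at a barrier of 13.9 kcal/mol above the reactant at its lowest located minimum, in electronic energy at B3LYP-D3(BJ)/def2-SVP in the gas phase. The first single point has a barrier of 14.4 kcal/mol above the reactant at its lowest located minimum, in electronic energy at B3LYP/def2-SVP//B3LYP-D3(BJ)/def2-SVP in the gas phase. With a change of basis set alone, the saddle point stands at a barrier of 13.2 kcal/mol above the reactant at its lowest located minimum, in electronic energy at B3LYP-D3(BJ)/def2-TZVP//B3LYP-D3(BJ)/def2-SVP in the gas phase. The next single point comes to a barrier of 13.5 kcal/mol above the reactant at its lowest located minimum, in electronic energy at M06-2X/6-311+G(d,p)//B3LYP-D3(BJ)/def2-SVP in the gas phase. The last one yields a barrier of 12.2 kcal/mol above the reactant at its lowest located minimum, in electronic energy at ωB97X-D/6-311+G(d,p)//B3LYP-D3(BJ)/def2-SVP in the gas phase.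

Now the reaction energies, in the same order of levels. The optimised minima are separated by a reaction energy of -40.2 kcal/mol between the reactant and the product, each at its lowest located minimum, in electronic energy at B3LYP-D3(BJ)/def2-SVP in the gas phase. The first single point has a reaction energy of -40.4 kcal/mol between the reactant and the product, each at its lowest located minimum, in electronic energy at B3LYP/def2-SVP//B3LYP-D3(BJ)/def2-SVP in the gas phase. The change of basis set brings a reaction energy of -38.6 kcal/mol between the reactant and the product, each at its lowest located minimum, in electronic energy at B3LYP-D3(BJ)/def2-TZVP//B3LYP-D3(BJ)/def2-SVP in the gas phase. The next entry is a reaction energy of -45.7 kcal/mol between the reactant and the product, each at its lowest located minimum, in electronic energy at M06-2X/6-311+G(d,p)//B3LYP-D3(BJ)/def2-SVP in the gas phase. The last one is a reaction energy of -47.7 kcal/mol between the reactant and the product, each at its lowest located minimum, in electronic energy at ωB97X-D/6-311+G(d,p)//B3LYP-D3(BJ)/def2-SVP in the gas phase.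

What remains is the size of each shift in the barrier, beginning with the dispersion term. At B3LYP-D3(BJ)/def2-SVP, in electronic energy, the D3(BJ) dispersion term moves the barrier, counted from the reactant at its lowest located minimum, by 0.5 kcal/mol, which counts as about the same. For the basis set, in electronic energy in the gas phase, the change from B3LYP-D3(BJ)/def2-SVP to B3LYP-D3(BJ)/def2-TZVP//B3LYP-D3(BJ)/def2-SVP moves the barrier, counted from the reactant at its lowest located minimum, by 0.7 kcal/mol, which counts as about the same. The third single point is next: in electronic energy in the gas phase, the change from B3LYP-D3(BJ)/def2-SVP to M06-2X/6-311+G(d,p)//B3LYP-D3(BJ)/def2-SVP moves the barrier, counted from the reactant at its lowest located minimum, by 0.4 kcal/mol, which counts as about the same. Finally, in electronic energy in the gas phase, the change from B3LYP-D3(BJ)/def2-SVP to ωB97X-D/6-311+G(d,p)//B3LYP-D3(BJ)/def2-SVP lowers the barrier, counted from the reactant at its lowest located minimum, by 1.7 kcal/mol.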